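Two bonds have to break in `COC(=O)[C@:7]12[C@@H]3C[C@@H]3[C@H:9]([CH:1]=[CH:4]1)[O:8][C:5]2=O>>COC(=O)[C:7]1=[CH:4][CH:1]=[CH:9][C@H]2C[C@H]21.O=[C:5]=[O:8]`, C7-C5 and C9-O8; every other change lies between atoms already joined. As drawn, from left to right, this step is a retro-Diels-Alder loss of carbon dioxide from the bicyclic adduct of a 2-pyrone and an alkene. The reactant is a bridged lactone with C7 and C9 as its bridgeheads. Three bridges link them: the alkene carbons C4 and C1; C5, which carries the carbonyl oxygen, with the ring oxygen O8; and two cyclopropane carbons, each bonded to the other and to a methylene carbon. C7 is quaternary, bearing the methyl ester group, C4, C5 and one cyclopropane carbon. C9 bears a hydrogen, C1, O8 and the other cyclopropane carbon. C5 leaves with both its oxygens as carbon dioxide, in which O8-C5 rises to a double bond. In the six-membered carbocycle left behind, C7-C4 and C1-C9 each rise to a double bond and C4-C1 drops to a single bond. This ring holds two conjugated double bonds, with the methyl ester group on C7 and a hydrogen on C9. Electronic energies in the gas phase, barriers from the reactant at its lowest located minimum; both levels on geometries from B3LYP-D3(BJ)/def2-SVP. At B3LYP/def2-SVP this step's barrier is 20.3 kcal/mol, at B3LYP-D3(BJ)/def2-SVP 19.8 kcal/mol: a move by -0.5 kcal/mol. Over 244 steps of the class, computed alike, that change has a median of -0.3 kcal/mol; its middle eight tenths run from -0.7 kcal/mol to +0.2 kcal/mol: this step lies inside that span. The class's median move is small, -0.3 kcal/mol, so it is the allowance that counts; take the barrier at B3LYP/def2-SVP of a next step computed alike and add the median of its class; the barrier at B3LYP-D3(BJ)/def2-SVP should lie within 0.5 kcal/mol of that: eight of ten or more of the counted steps lay inside. Left as it stands, this step's 20.3 kcal/mol at B3LYP/def2-SVP lies 0.5 kcal/mol from its barrier at B3LYP-D3(BJ)/def2-SVP; once the median is added the distance is 0.2 kcal/mol (the sum: 20.0 kcal/mol): within the allowance. This step is one of the 244 steps counted.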